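A forecaster working from the drawing alone could see the connectivity of reactant and product, and it could see no energy, no distance and no charge from the calculation. The drawing is `CCC[C:6](=[CH2:8])[CH2:5][Se@:7](C)=[O:3]>>CCC[C:6]([CH2:8][O:3][Se:7]C)=[CH2:5]`. As drawn, from left to right, this step is a [2,3]-sigmatropic rearrangement of an allylic sulfoxide or selenoxide (the Mislow-Evans type). Selenium in the reactant carries a methyl group, the oxygen O3 and the methylene carbon C5; C5 is joined to C6, which bears a propyl chain and a double bond to the terminal carbon C8. In the product, O3 is bonded to both Se7 and C8. The new bond C8-O3 forms and C5-Se7 breaks. In the same step, C6-C5 rises to a double bond, C8-C6 drops to a single bond and Se7-O3 drops to a single bond. The reacting atoms C5, C6, C8, O3 and Se7 form a ring of five atoms at the transition state.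

The forecaster reasoned that the selenium-carbon bond was long and weak. It reasoned that the polarised selenium-oxygen bond would offer a nucleophilic oxygen. The forecaster thought that selenium would readily accept the lower oxidation state of the product. The forecaster judged that the product would be considerably more stable than the selenoxide. The forecaster concluded that these features would make the step easy. It inferred that so stable a product should bring the transition state early. The breaking C5-Se7 bond should be stretched only modestly beyond its resting length, and the forming C8-O3 bond should still be long.

The optimised structures come next. The path runs in one stage, and the saddle point has a single imaginary frequency of 274i cm-1. Of the stretching of the two forming and breaking bonds in the imaginary mode, C8-O3 makes up 75%. The breaking bond starts with C5-Se7 measuring 2.06 Å at the reactant end of the path. The saddle point has C5-Se7 measuring 2.52 Å at the transition state, and the forecast of 2.35 Å for C5-Se7 came out 0.17 Å too short. The new bond ends with C8-O3 measuring 1.43 Å at the product end of the path. Its distance at the saddle point is given by C8-O3 measuring 2.15 Å at the transition state; the forecast of 2.10 Å for C8-O3 came out 0.05 Å too short, which counts as a hit.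

How far have the bonds come at that point? The bond orders are of Wiberg's kind, in the IAO basis and the charges are IAO charges, at B3LYP-D3(BJ)/def2-SVP. The saddle point shows a bond order of 0.32 for C8-O3 at the transition state and a bond order of 0.41 for C5-Se7. Around the rest of the ring stand a bond order of 1.39 for C6-C5, a bond order of 1.50 for C8-C6 and a bond order of 1.17 for Se7-O3. Selenium carries a charge of 1.06 e on Se7 at the reactant end of the path and a charge of 0.75 e on Se7 at the transition state. The oxygen carries a charge of -0.86 e on O3 at the reactant end of the path and a charge of -0.72 e on O3 at the transition state. C8-O3 has made 31% of its change in bond order, and C5-Se7 has made 48% of its change in bond order. On average the two forming and breaking bonds stand at 39% of their change in bond order. On the position of the saddle point along the path, the blind forecast that the transition state would be early holds: the saddle point is early.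

Energies now enter, and one convention serves for them: unless something else is named, an energy here is a free energy (low modes after Grimme, 1 atm) at ωB97M-V/def2-TZVP on geometries from B3LYP-D3(BJ)/def2-SVP in the gas phase, and a barrier is counted from the reactant at its lowest located minimum. The balance between the two sides is a reaction energy in free energy (low modes after Grimme, 1 atm) between the separate, relaxed molecules of the two sides at ωB97M-V/def2-TZVP//B3LYP-D3(BJ)/def2-SVP in the gas phase that comes to -13.4 kcal/mol. The medium comes next: going from the gas phase to the SMD (solvation model based on density) continuum model of acetonitrile at B3LYP-D3(BJ)/def2-SVP, in electronic energy, raises the barrier, counted from the reactant at its lowest located minimum, by 3.0 kcal/mol, and going from the gas phase to the SMD (solvation model based on density) continuum model of toluene at B3LYP-D3(BJ)/def2-SVP, in electronic energy, raises the barrier, counted from the reactant at its lowest located minimum, by 1.3 kcal/mol. As for the height of the saddle point itself, the barrier in free energy (low modes after Grimme, 1 atm) above the reactant at its lowest located minimum in the gas phase, always with the saddle point and the minima on both sides as optimised at B3LYP-D3(BJ)/def2-SVP, comes to 10.2 kcal/mol at B3LYP-D3(BJ)/def2-SVP, 10.3 kcal/mol at B3LYP-D3(BJ)/6-31G(d), 12.7 kcal/mol at B3LYP-D3(BJ)/def2-TZVP, 18.3 kcal/mol at M06-2X/def2-TZVP and 18.4 kcal/mol at ωB97M-V/def2-TZVP. The blind forecast of 13.0 kcal/mol for the barrier in free energy (low modes after Grimme, 1 atm) above the reactant at its lowest located minimum at ωB97M-V/def2-TZVP//B3LYP-D3(BJ)/def2-SVP in the gas phase came out 5.4 kcal/mol too low.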